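`c1cc2[c:4]([C@@H:2]3[N:7]([CH2:3]CC3)[C:8]([c:5]3nnc(nc3N)-c3ccccc3)=[O:6])[n:1]oc2cc1Br`

Every bond and the configuration at C2 stay the same on both sides of this step, in the amide drawn here: `c1cc2[c:4]([C@@H:2]3[N:7]([CH2:3]CC3)[C:8]([c:5]3nnc(nc3N)-c3ccccc3)=[O:6])[n:1]oc2cc1Br`. The motion is a turn around the carbon-nitrogen bond of a tertiary amide. The carbonyl carbon C8 carries O6 and is bonded to C5 of a six-membered aromatic ring with three nitrogens; that ring also bears an amino group on the carbon next to C5, and a phenyl group further round. Behind geometries and energies stands a neural network potential, OrbMol v2. N7 closes a five-membered saturated ring through C2 and C3. C3 is a methylene carbon, whereas C2 is a stereocentre bearing C4 of a fused ring system, in which an isoxazole ring shares an edge with a benzene ring carrying bromine. N1 is bonded to C4.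

The drawing leaves several matters open. Which ring carbon on N7 lies on the side of O6 at each end? Does N7 keep its three bonds in one plane during the turn? Does C8-N7 stretch at the top? Do the aromatic units on either side of the amide turn with it? What does the passage cost?

The side of O6 is held by C3 at the outset and by C2 at the finish. The dihedral angle O6-C8-N7-C3 goes from about -5° through 67° at the top to about 180°. At the top the torsion O6-C8-N7-C2 comes to -59°; it is about -165° at the outset and about 0° at the finish. At the top both groups on N7 lean toward O6, one on each face of the carbonyl plane. C8-N7 moves from 1.35 Å at the outset to 1.42 Å at the top and to 1.34 Å at the finish. The total of the bond angles around N7 goes from 357° at the outset to about 340° at the top and to 360° at the finish. C8-C5 is 1.50 Å at the outset, 1.48 Å at the top and 1.50 Å at the finish. A turn about C5-C8 comes with the motion. The torsion angle N7-C2-C4-N1 runs from about 45° at the outset to 87° at the top and to about 80° at the finish. A turn about C2-C4 comes with the motion.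

The scale is gas-phase electronic energy, from the starting form. The path crosses a saddle point 23.8 kcal/mol above the start. The path started from one starting conformer. The end lies 3.6 kcal/mol above the start. The potential approximates ωB97M-V/def2-TZVPD. The same saddle point sets a barrier of 20.2 kcal/mol for the way back. Only one of the two ways over the top was calculated.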